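In `O=CC/[C:7]([CH2:2]C=O)=[O+:9]/[O-:3]>>O=CC/[C:7](=[CH:2]\C=O)[O:9][OH:3]` one bond has to be made, H2-O3, and one has to be broken, H2-C2. The step drawn here, read from left to right, is a 1,4-shift of a hydrogen from the syn alkyl group of a carbonyl oxide to its end oxygen. In the reactant, C7 is double-bonded to O9, which carries a formal positive charge, and the end oxygen O3 bears a formal negative charge. C7 holds two arms, each a methylene carbon with a formyl group; C2 is the methylene carbon of the arm that gives up H2. In the product, C2-C7 rises to a double bond, and C2 carries one hydrogen and its formyl group. C7-O9 drops to a single bond, and O3 is the end oxygen of a hydroperoxide group on C7, with no formal charge on either oxygen. The transition state has the s-cis shape: the oxygen of the carbonyl group on C2 stands on the same side of its bond to C2 as the forming double bond C2-C7. As its zero a barrier has the reactant at its lowest located minimum; the structures are the gas-phase ones throughout, and a solvent model is laid on them in single-point calculations; every barrier here is an electronic energy at B3LYP-D3(BJ)/def2-SVP. From the gas phase to a conductor-like polarizable continuum model of toluene this step's barrier goes from 9.9 kcal/mol to 11.8 kcal/mol, and the shift is +1.9 kcal/mol. Among the steps counted for the class, 62 in all, the shifts centre on a median of +1.0 kcal/mol, with eight of ten inside +0.5 kcal/mol to +1.6 kcal/mol; this step belongs to those counted and lies above that span. If a further step of this class is in question, the class's rule gives that step's barrier in the conductor-like model of toluene as the one in the gas phase plus 1.0 kcal/mol; the margin on that is 0.6 kcal/mol, the span's greatest distance from the median; such a margin leaves the continuum model's own error aside; at 0.6 kcal/mol the margin is over half of the median's 1.0 kcal/mol: the rule says which way the barrier shifts rather than how far. This step's barrier by the rule is 9.9 kcal/mol plus 1.0 kcal/mol, which is 10.9 kcal/mol, while the conductor-like model of toluene gives 11.8 kcal/mol; the gap, 0.9 kcal/mol, lies outside the margin; had nothing been added, 1.9 kcal/mol would lie between the two.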